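The methyl member: `C[C:1](C)=[N+:3]=[N-:7].C/[CH:4]=[CH:8]/C>>C[C:1]1(C)[N:3]=[N:7][C@H:8](C)[C@H:4]1C`

The formyl member: `C[C:1](C)=[N+:3]=[N-:7].C/[CH:4]=[CH:8]/C=O>>C[C:1]1(C)[N:3]=[N:7][C@H:8](C=O)[C@H:4]1C`

One class holds both reactions shown: taken from left to right as drawn, either one is a 1,3-dipolar cycloaddition of a diazo compound to an alkene.

As a bench chemist reads these two schemes, the diazo compound is the same in both: C1 carries two methyl groups and is joined through N3 to N7, with a formal plus charge on N3 and a formal minus charge on N7. It stands on the left-hand side beside an open-chain alkene whose double bond runs between C4 and C8. On the right-hand side of each reaction stands one molecule, a five-membered ring made of C1, N3, N7, C8 and C4. That ring has two bonds the left-hand side does not have: C1-C4 forms and N7-C8 forms. C1-N3 drops to a single bond, and C4-C8 drops to a single bond. No pair of atoms bonded on the left comes apart on the right, and the formal charges on N3 and N7 are gone. The one group that is changed is on C8: a methyl group in the methyl member, a formyl group, attached through its carbon, in the formyl member. On each side it sits directly on an atom whose bonds change: on the left at one end of the alkene, on the right on the ring carbon bonded to N7 and C4.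

Neither the kind of energy nor the level changes: each number is an electronic reaction energy at B3LYP-D3(BJ)/def2-SVP; lower means more negative or less positive, and a lower member is named only where the two differ by more than 1.0 kcal/mol; reactants and products keep their gas-phase structures, and the solvent model is applied to these in a single-point calculation; for both members the reaction energy is taken between the separate, relaxed molecules of the two sides, right-hand side less left-hand side.

In the gas phase the methyl member shows a reaction energy of -35.2 kcal/mol, the formyl member one of -29.8 kcal/mol; the methyl member's reaction energy is the lower of the two, by 5.4 kcal/mol.

Taken in a conductor-like polarizable continuum model of toluene, the reaction energy is -36.3 kcal/mol in the methyl member's case and -29.9 kcal/mol in the formyl member's; the methyl member's reaction energy is the lower of the two, by 6.4 kcal/mol.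

On paper, the formyl member's reaction forwards and the methyl member's backwards add up to an exchange, whose energy is the formyl member's reaction energy less the methyl member's.

Putting the conductor-like model of toluene in place of the gas phase shifts the methyl member's reaction energy by -1.1 kcal/mol and the formyl member's by -0.1 kcal/mol; the difference was +5.4 kcal/mol and becomes +6.4 kcal/mol: a change of 1.0 kcal/mol.

For 132 pairs from 150 reactions of the class, signs aside, the median is 0.9 kcal/mol for a reaction energy's shift and 0.3 kcal/mol for a difference's change, and 0.7 kcal/mol bounds the change in eight pairs out of ten; 92 pairs can be ranked in the gas phase, and in the conductor-like model of toluene the ranking is unchanged in 88, reversed in none and lost, as too close, in 4; this pair is part of that count.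

Looking ahead to the next pair of this class, take the difference in the conductor-like model of toluene to be its value in the gas phase: within 0.7 kcal/mol of that value eight times out of ten; the lower member stays the lower in 88 of 92 pairs that can be ranked; single reaction energies are shifted at least twice as much, 0.9 kcal/mol against 0.3 kcal/mol in the median; whether the continuum model is right in itself, these counts do not say.

The rule, applied to this pair, misses by 1.0 kcal/mol, outside the 0.7 kcal/mol allowed; the ranking is the same both times: the methyl member lies lower in the gas phase and in the conductor-like model of toluene.

How often such an estimate holds was counted on some computed cases of the class; for further cases it may hold less often.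

B3LYP-D3(BJ)/def2-SVP puts the gas-phase reaction energies too high: on the same geometries ωB97M-V/def2-TZVP gives -42.9 kcal/mol for the methyl member and -37.7 kcal/mol for the formyl member.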